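`CO[c:1]1[cH:8][cH:2]oc(=O)[cH:3]1.C[C:6]#[CH:5]>>CO[C:1]1=[CH:8][C@H:2]2OC(=O)[C@@H:3]1[C:6](C)=[CH:5]2`

`O=c1o[cH:2][cH:8][c:1](-c2ccccc2)[cH:3]1.C[C:6]#[CH:5]>>C[C:6]1=[CH:5][C@H:2]2OC(=O)[C@@H:3]1[C:1](c1ccccc1)=[CH:8]2`

Read from left to right, both reactions drawn here are of one class: each is a Diels-Alder reaction of a 2-pyrone with an alkyne.

The single change between the two structures is the group on C1: the methoxy member has a methoxy group there, the phenyl member a phenyl group. Everything else in the two drawings is shared. Each pyrone is a six-membered ring that holds one ring oxygen and a lactone carbonyl, and the partner in both cases is propyne, a three-carbon alkyne. On the pyrone, the four carbons C3, C1, C8 and C2 make up the diene; C3 stands next to the carbonyl carbon and C2 next to the ring oxygen. On propyne, C5 carries the terminal hydrogen and C6 carries the methyl group.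

Two new bonds form in both reactions: C3-C6 and C2-C5. No bond breaks. C3-C1 drops to a single bond, C8-C2 drops to a single bond, C1-C8 rises to a double bond, and the triple bond C6-C5 becomes a double bond.

The changed group stands on C1, an atom that makes neither of the new bonds. C1 is bonded directly to C3, which is one end of the diene and takes the new bond to C6.

Each product is a bridged bicyclic lactone. C2 and C3 are the bridgeheads, and three two-atom bridges join them: C1-C8 with its double bond, C6-C5 with its double bond, and the ring oxygen with the carbonyl carbon. The methoxy or phenyl group stays on C1, and the methyl group stays on C6.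

Two barriers that lie 1.0 kcal/mol or less apart count as too close to call; the numbers compared are electronic energies in the gas phase; the geometries come from B3LYP-D3(BJ)/def2-SVP for both levels; for either member a barrier is the height above the separated molecules.

The methoxy member comes to a barrier of 23.5 kcal/mol at B3LYP-D3(BJ)/def2-SVP, the phenyl member to one of 19.5 kcal/mol: the two lie 4.0 kcal/mol apart, and the phenyl member has the lower barrier.

At B3LYP-D3(BJ)/def2-TZVP the barrier is 26.8 kcal/mol for the methoxy member and 22.7 kcal/mol for the phenyl member; the gap is 4.1 kcal/mol, and the lower barrier is the phenyl member's.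

From B3LYP-D3(BJ)/def2-SVP to B3LYP-D3(BJ)/def2-TZVP the methoxy member's barrier moves by +3.3 kcal/mol and the phenyl member's by +3.2 kcal/mol; the gap, the phenyl member's barrier less the methoxy member's, goes from -4.0 kcal/mol to -4.1 kcal/mol: a move of 0.1 kcal/mol.

Taking the counted pairs of the class together, 533 pairs of 315 reactions, the sizes of the moves have these medians: 3.7 kcal/mol for a barrier, 0.5 kcal/mol for a gap; for eight of ten gaps the move is 1.0 kcal/mol or less; among the 344 pairs with a called gap at B3LYP-D3(BJ)/def2-SVP the order is the same at B3LYP-D3(BJ)/def2-TZVP for 296, the other way round for none and too close to call for 48; the count takes in this pair too.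

With a further pair of the class in view, take the gap at B3LYP-D3(BJ)/def2-SVP as the estimate of the gap at B3LYP-D3(BJ)/def2-TZVP, usually to within 1.0 kcal/mol; against a gap's 0.5 kcal/mol, a barrier's own median move is 3.7 kcal/mol: twice as much or more; what is counted is what the change of level does to a pair's gap, not the error of either level.

Worked on this pair: a move of 0.1 kcal/mol, within the allowance of 1.0 kcal/mol; the order of the two holds, with the phenyl member the lower at B3LYP-D3(BJ)/def2-SVP as at B3LYP-D3(BJ)/def2-TZVP.

How often such an estimate holds was counted on some computed cases of the class; for further cases it may hold less often.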